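Begin at the reactant end of the path, before any bond has started to change. What lies in front of you? Two separate molecules: the sulfine `CC(C)/C=[S+]/[O-]` and the alkene `C=Cc1cccc(Cl)c1`. With the reacting atoms labelled, the whole step is `CC(C)/[CH:9]=[S+:2]/[O-:7].Clc1cccc([CH:5]=[CH2:3])c1>>CC(C)[C@H:9]1[S:2][O:7][C@@H:5](c2cccc(Cl)c2)[CH2:3]1`.

As drawn, from left to right, this step is a 1,3-dipolar cycloaddition of a sulfine (a thiocarbonyl oxide) to an alkene.

Look at the sulfine. Its reacting part is a chain of three atoms: C9, S2 and O7. C9 is double-bonded to S2, S2 carries a formal positive charge, and O7, bound to S2 alone, carries a formal negative charge. What sits on C9? One hydrogen and an isopropyl group, attached through its central carbon. S2 and O7 bear no further groups.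

And the alkene? Its two reacting atoms are C3 and C5. C3 is a methylene end with two hydrogens. C5 has one hydrogen and a phenyl ring attached directly. That ring carries a chlorine atom at the meta position, so the chlorine stands on the ring and on neither of the two alkene carbons.

Which bonds change? Two bonds form: C9-C3 joins the sulfine's carbon to the methylene end of the alkene, and O7-C5 joins the sulfine's oxygen to the carbon that bears the aryl group. C9-S2 drops to a single bond, and C3-C5 drops to a single bond. S2-O7 is drawn as a single bond on both sides of the arrow, and the formal charges on S2 and O7 are gone in the drawn product.

What do you end up with? A saturated five-membered ring that runs from C9 to S2, on to O7, C5 and C3, and back to C9, with sulfur and oxygen as neighbours. The isopropyl group stays on C9, the chlorophenyl group stays on C5, and C3 is the methylene between them. As drawn, C9 and C5 are both stereocentres.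

Between these two ends lies the saddle point, where the reacting atoms form a ring of five atoms and the shape is endo. How far along the path does it stand?

Counted from the complex of the two partners, the energies are electronic, at B3LYP-D3(BJ)/def2-SVP in the gas phase; how far a bond has come is measured by the share made of its change in Wiberg bond order from end to end of the path. This step's barrier is 14.6 kcal/mol and its reaction energy -32.6 kcal/mol. At the saddle point C9-C3 measures 2.10 Å (bond order 0.46) and O7-C5 measures 2.47 Å (bond order 0.19). At the saddle point the two forming bonds have come 33% of their way on the mean; its class, 299 steps computed alike, has a median of 37%, with eight of ten from 33% to 39%: this step lies at the lower edge of that span, within a point of its end. Cut in two at their median reaction energy, -30.6 kcal/mol, these steps part so: the more downhill half has its saddle points at a median of 36%, the other half at 38%: in this class the bonds have come less far at the saddle points of the more downhill steps; this step is of the more downhill half. Three classes computed alike, in the order of their median reaction energies, each with that median and with the median of how far the bonds have come at its saddle points: a 1,3-dipolar cycloaddition of a nitrone to an alkyne, 223 steps: -43.3 kcal/mol, 31%; this step's class, 299 steps: -30.6 kcal/mol, 37%; a 1,3-dipolar cycloaddition of nitrous oxide to an alkene, 71 steps: +0.9 kcal/mol, 42%. On a next step of this step's class allow for 4 points to either side of the class's median: eight of ten or more of its steps lie within that; less far the more downhill that next step is. A basis as small as def2-SVP describes oxidised sulfur poorly. With the geometries unchanged, a better level, ωB97M-V/def2-TZVP, gives this step a barrier of 22.5 kcal/mol and a reaction energy of -28.7 kcal/mol. At ωB97M-V/def2-TZVP the median reaction energy for this step's class would be about -27 kcal/mol in place of -30.6 kcal/mol. At ωB97M-V/def2-TZVP the median reaction energy for the 1,3-dipolar cycloaddition of nitrous oxide to an alkene would be about -5 kcal/mol in place of +0.9 kcal/mol, so over half of the steps counted for it are downhill, not uphill.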